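Bonds to sort out in `CC(C)C(C(C)C)[S@H+:9][SiH2-:2]>>CC(C)C(C(C)C)[S:9][SiH3:2]`: Si2-H9 has to be made, S9-H9 has to be broken. As drawn, from left to right, this step is a shift of a hydrogen from sulfur to silicon in the Lewis adduct of a silylene with a single thiol molecule, the second half of the insertion into the S-H bond, computed in the gas phase.

Start with the reactant, `CC(C)C([SH+:9][SiH2-:2])C(C)C`. S9 is three-coordinate: it holds H9, Si2 and a secondary carbon carrying two isopropyl groups, and the formal plus charge sits on it. Si2 bears the formal minus charge, and its other neighbours are two hydrogens. H9 has to travel between two atoms that are directly bonded to each other, within one molecule. The product, `CC(C)C([S:9][SiH3:2])C(C)C`, is neutral: the new Si2-H9 bond gives silicon three hydrogens, and S9 is left with two neighbours, Si2 and the secondary carbon.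

Electronic energies in the gas phase, barriers from the reactant at its lowest located minimum; both levels on geometries from B3LYP-D3(BJ)/def2-SVP. +1.3 kcal/mol: by so much this step's barrier moves from B3LYP-D3(BJ)/def2-SVP, 15.0 kcal/mol, to B3LYP-D3(BJ)/def2-TZVP, 16.3 kcal/mol. The moves of 141 steps computed alike in its class have the median +1.1 kcal/mol; eight of ten moves range from +0.3 kcal/mol to +1.5 kcal/mol: this step lies inside that span. The B3LYP-D3(BJ)/def2-TZVP barrier of a next step computed alike is estimated from its B3LYP-D3(BJ)/def2-SVP barrier by adding the class's median, and 0.8 kcal/mol is the allowance: eight of ten or more of the steps counted came within the allowance. By themselves this step's two barriers differ by 1.3 kcal/mol; the sum with the median is 16.1 kcal/mol, 0.2 kcal/mol the distance left: within the allowance. This step belongs to the 141 steps counted.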